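`CC(=O)OC[C:7]1([C:1](=[O:6])[N-:8][Br:9])CCC1`

A: The reactant holds a four-membered carbon ring. Its ring carbon C7 bears a methylene arm ending in the ester group, and it also bears the carbonyl carbon C1. C1 carries O6 and the anionic nitrogen N8, and N8 carries Br9. The step as drawn is `CC(=O)OC[C:7]1([C:1](=[O:6])[N-:8][Br:9])CCC1>>CC(=O)OC[C:7]1([N:8]=[C:1]=[O:6])CCC1.[Br-:9]`. The step drawn here, read from left to right, is a Hofmann rearrangement of an N-haloamide anion to an isocyanate and a halide ion.

B: Which bonds have to change?

A: C7-C1 breaks and N8-Br9 breaks, while C7-N8 forms. C1-N8 gains double-bond character.

B: Does the path pause anywhere between those changes, or is there a single passage? And what does the saddle point look like?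

A: The path runs in one stage. By bond order is meant the Wiberg bond order in the IAO basis, by charge the IAO charge, at B3LYP-D3(BJ)/ma-def2-SVP (with p functions on hydrogen). The optimised structure has lengths of 2.12 Å for C7-N8 and 1.77 Å for C7-C1 and 2.56 Å for N8-Br9 at the transition state. The two breaking bonds start from C7-C1 at 1.55 Å at the reactant end of the path and N8-Br9 at 1.96 Å.

B: How far has each bond come, then? Does Br9 begin to leave before C7 reaches N8?

A: N8-Br9 has covered 65% of the way to its product bond order at the transition state. For the other breaking bond, C7-C1 has covered 42% of the way to its product bond order. For the new bond, C7-N8 has covered 24% of the way to its product bond order. Along the path N8-Br9 changes before C7-N8. The transition state is central, and on average the three forming and breaking bonds stand at 44% of their change in bond order at the transition state.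

B: What has happened around C1 by that point?

A: The saddle point carries a C1-N8 bond order of 1.78 and a C1-O6 bond order of 1.58.

B: Where does the negative charge sit while Br9 departs?

A: The anion starts with a charge of -0.58 e on N8 at the reactant end of the path and a charge of -0.11 e on Br9. The saddle point has a charge of -0.36 e on N8 at the transition state and a charge of -0.70 e on Br9.

B: How high is the climb, and where does the step end?

A: What follows is free energy (low modes after Grimme, 1 M) at PBE0-D3(BJ)/def2-TZVP on geometries from B3LYP-D3(BJ)/ma-def2-SVP (with p functions on hydrogen) in a conductor-like polarizable continuum model of water, with each barrier counted from the minimum at the reactant end of the path, wherever nothing else is named; the geometries were optimised in that medium too. The calculation gives a 15.7 kcal/mol barrier in free energy (low modes after Grimme, 1 M) above the minimum at the reactant end of the path at PBE0-D3(BJ)/def2-TZVP//B3LYP-D3(BJ)/ma-def2-SVP (with p functions on hydrogen) in a conductor-like polarizable continuum model of water. The step closes with a reaction energy of -45.0 kcal/mol in free energy (low modes after Grimme, 1 M) between the minima at the two ends of the path at PBE0-D3(BJ)/def2-TZVP//B3LYP-D3(BJ)/ma-def2-SVP (with p functions on hydrogen) in a conductor-like polarizable continuum model of water.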